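Question: for the ring closure `C/[N:4]=[C:1](C)\[CH:8]=[CH:5]/N>>C[N:4]1[C:1](C)=[CH:8][CH:5]1N`, where along the path does the transition state lie, how high is the barrier, and does the path run through one event or several?

Start with the groups on the reacting atoms of `C/[N:4]=[C:1](C)\[CH:8]=[CH:5]/N`. N4 is an imine nitrogen that carries a methyl group and is doubly bonded to C1. C1 carries a second methyl group and is joined to C8, a carbon with one hydrogen. C8 is doubly bonded to C5, and C5 bears an amino group and one hydrogen. The chain therefore runs from N4 through C1 and C8 to C5, with N4 and C5 as its two ends. In the product `C[N:4]1[C:1](C)=[CH:8][CH:5]1N` these ends are joined, so a ring of four atoms has closed. Reading the two drawings side by side gives the list of changes. C5-N4 forms. C8-C5 drops to a single bond. C1-C8 rises to a double bond. C1-N4 drops to a single bond. At the transition state the reacting atoms form a ring of four atoms.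

What would one expect from the structures alone? The forecaster mistakenly reasoned that the amino group would make C5 a nucleophilic end attacking N4 (the group in fact donates to C8 and N4, and C5 is the electrophilic end), and it reasoned that this supposed polarisation should bring the barrier below that of an unsubstituted closure of the same kind. The forecaster judged the small ring with its double bond to be costly and the closure to be uphill, so the transition state should look like the product. The forecaster argued that only one bond forms and that the pi bonds would reorganise along with it, so the path should pass smoothly through a single transition state.

Now the calculation, with two conventions to fix at the outset. On the energies, barriers are counted from the minimum at the reactant end of the path; unless something else is named they are given in electronic energy, in the gas phase, at B3LYP-D3(BJ)/def2-SVP. On the bonding measures, by bond order is meant the Wiberg bond order in the IAO basis, by charge the IAO charge.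

The quantity to watch is the contact between the two ends of the chain. At the start, 2% into the stretch of the path in which the bonds change, the electronic energy at B3LYP-D3(BJ)/def2-SVP in the gas phase stands at 39.3 kcal/mol above the minimum at the reactant end of the path; C5-N4 is 2.67 Å long (bond order 0.09). The next thing to locate is the top of the profile: the transition state comes at 39% of the stretch of the path in which the bonds change. On its position, the blind forecast that the transition state would be late does not hold: judged by how far the bond changes have come, the transition state is early.

The height of that top comes out as a barrier in electronic energy above the minimum at the reactant end of the path at B3LYP-D3(BJ)/def2-SVP in the gas phase that comes to 59.3 kcal/mol. A single-point energy on the same geometries yields a barrier in electronic energy above the minimum at the reactant end of the path at ωB97M-V/def2-TZVP//B3LYP-D3(BJ)/def2-SVP in the gas phase that comes to 62.3 kcal/mol. The blind forecast of 35.0 kcal/mol for the barrier in electronic energy above the minimum at the reactant end of the path at B3LYP-D3(BJ)/def2-SVP in the gas phase lies 24.3 kcal/mol under the calculated value.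

Beyond the top, look again at the new ring bond near the product end: 98% into the stretch of the path in which the bonds change, the electronic energy at B3LYP-D3(BJ)/def2-SVP in the gas phase stands at 27.6 kcal/mol above the minimum at the reactant end of the path; C5-N4 is 1.67 Å long (bond order 0.84). Regarding the number of events along the way, the blind forecast that the path would run in one stage holds: the path has a single stage.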